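`c1cncc([C:6]([CH:5]=[CH2:3])=[N+:7]=[N-:1])c1`

Look with me at C6 in this reaction: `c1cncc([C:6]([CH:5]=[CH2:3])=[N+:7]=[N-:1])c1>>c1cncc([C:6]2=[CH:5][CH2:3][N:1]=[N:7]2)c1`. As drawn, C6 has three neighbours: a carbon of the pyridine ring, the vinyl carbon C5 and the diazo nitrogen N7. The pyridine nitrogen stands meta to the ring carbon that bears C6. Next to C6, C5 carries one hydrogen and a double bond to C3, and C3 is a methylene end with two hydrogens. On the other side of C6 comes the diazo group: N7 bears the formal plus charge, and N1, at the end of the chain, bears the formal minus charge.

So what do you have? You have an open chain of five atoms, C3, C5, C6, N7 and N1, and its two ends are a methylene carbon and a terminal nitrogen. What happens when those ends join? C3-N1 forms, and the chain closes to the five-membered ring of `C1=C(c2cccnc2)N=NC1`, with three carbons and two nitrogens in it.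

Where does the carbon-carbon double bond go? In the reactant it joins C3 and C5, and in the product it joins C5 and C6. So C3-C5 drops to a single bond and C5-C6 rises to a double bond, while C6-N7 drops to a single bond, all in the same step. And the atoms at the ends of the chain? N1 is bonded to N7 alone in the reactant, and to N7 and C3 in the product. C3 keeps its two hydrogens, C5 keeps its one, and no hydrogen moves. The product carries no formal charges at all, and the pyridine ring stays on C6 as drawn.

How high is the barrier to this ring closure?

No structure was relaxed in a solvent: each number there rests on single points at the gas-phase geometries and is set against the gas phase; energies are electronic, at B3LYP-D3(BJ)/def2-SVP, the barrier counted from the minimum at the reactant end of the path; 0.5 kcal/mol or less counts as about the same.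

The calculation finds for this closure a barrier of 23.9 kcal/mol in the gas phase.

In acetonitrile the conductor-like model lowers the barrier by 0.6 kcal/mol and SMD lowers it by 1.3 kcal/mol.

In toluene the conductor-like model lowers the barrier by 0.3 kcal/mol and SMD lowers it by 0.8 kcal/mol: the first counts as about the same as in the gas phase.

Acetonitrile and toluene leave the barrier about where the other does, 0.3 kcal/mol apart, both in the conductor-like model.

Charges are IAO charges.

The labelled atoms as drawn are the vinyl carbons C3 and C5, the diazo carbon C6 and the diazo nitrogens N7 and N1, and at them C3-N1 forms, C3-C5 and C6-N7 drop to single bonds and C5-C6 rises to a double bond.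

Signs aside, the labelled atoms bear 0.25 e less charge at the transition state than at the reactant end of the path.

Take 100 steps computed alike whose labelled atoms bear over 0.10 e less charge, signs aside, at the transition state: acetonitrile in the conductor-like model lowers the barrier in 31 of them, leaves it about the same in 35 and raises it in 34; this step is among the 31 with the lower barrier; in SMD acetonitrile lowers this step's barrier.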